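Here is the step as drawn: `O=C(Nc1ccc(Oc2cc(C(=O)N(C)C)ncc2)cc1)N(c1c(ccc(C(F)(F)F)[c:7]1)OC)C[CH:6]=[CH2:8]>>COc1ccc([c:7]2[CH2:8][CH:6]CN(C(Nc3ccc(cc3)Oc3ccnc(C(=O)N(C)C)c3)=O)c12)C(F)(F)F`.

One bond has to be made: C8-C7. No bond is drawn as breaking. C8-C6 is double in the reactant and falls to a single bond in the product. As drawn, the step is an attack of an aryl radical on an allyl group that closes a six-membered ring.

Now the neighbours of the reacting atoms. C7 is the bare ring carbon, the one that holds the unpaired electron in the reactant. One neighbour of C7 carries the trifluoromethyl group. The other neighbour carries the nitrogen. That nitrogen holds the allyl group and a carbonyl group. C6 is the inner alkene carbon, bonded to the methylene on nitrogen. C8 is the terminal alkene carbon. In the product C6 is the carbon drawn with the unpaired electron, and C8 is a methylene in the new ring.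

I begin with the alkene. The reactant has C8-C6 measuring 1.32 Å in the path's first minimum.

How far apart are C8 and C7 at the saddle point? And how much has C8-C6 stretched there? The optimised structure shows a C8-C7 separation of 2.39 Å in the transition state, with C8-C6 at 1.34 Å in the transition structure.

Now the ring as drawn in the product. I note a C8-C7 distance of 1.52 Å at the product end and a C8-C6 distance of 1.49 Å at the product end of the path.

Next, the energy. What is the barrier? For the energies, gas-phase electronic energy is meant, measured from the minimum at the start of the path. Both geometries and energies were produced by OrbMol v2, which is a neural network potential. The computation gives a barrier of 1.9 kcal/mol. One initial conformer underlies the barrier.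

One question remains. Where does the step end? For this closure I have a -40.3 kcal/mol reaction energy between the two end minima. The potential imitates ωB97M-V with def2-TZVPD.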